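Which bonds change when this diazo compound meets this thiocarbonyl group, and what does each reacting atom carry afterwards?

Begin by reading the groups on the reacting atoms off the structures as drawn: `COC(=O)[CH:7]=[N+:5]=[N-:6].CC[C:1](C)=[S:8]>>CC[C@:1]1(C)[N:6]=[N:5][C@@H:7](C(=O)OC)[S:8]1`. The step drawn here, read from left to right, is a 1,3-dipolar cycloaddition of a diazo compound to a thiocarbonyl group.

Take the diazo compound, `COC(=O)[CH:7]=[N+:5]=[N-:6]`, as a chain of three reacting atoms: C7, N5 and N6. C7 carries one hydrogen and a methyl ester group, attached through the carbonyl carbon of the ester, and it is double-bonded to N5. N5 bears a formal positive charge and is double-bonded to N6. N6 stands at the end of the chain with a formal negative charge and carries no substituent.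

Now the partner, `CC[C:1](C)=[S:8]`. Its carbon C1 carries a methyl group and an ethyl group and is double-bonded to S8, and S8 carries no substituent.

Two bonds form between the molecules. C7-S8 forms at one end of the chain, and N6-C1 forms at the other. C7-N5 drops to a single bond, and S8-C1 drops to a single bond. N5-N6 is drawn as a double bond on both sides of the arrow.

What is new in the product is a five-membered ring of C1, N6, N5, C7 and S8, with no formal charges. C1 now bears its methyl and ethyl groups, N6 and S8, while C7 bears its hydrogen, its ester group, N5 and S8.

Geometries from B3LYP-D3(BJ)/def2-SVP; on them electronic energies in the gas phase, barriers from the separated molecules. -1.2 kcal/mol: by so much this step's barrier moves from M06-2X/def2-TZVP, 11.2 kcal/mol, to ωB97M-V/def2-TZVP, 10.0 kcal/mol. In its class, 34 steps computed alike, the same change comes to -1.2 kcal/mol in the median and to between -1.7 kcal/mol and -0.5 kcal/mol in eight of ten: this step lies inside that span. In eight of ten or more of these steps the class's median, added to the barrier at M06-2X/def2-TZVP, gave the barrier at ωB97M-V/def2-TZVP to within 0.7 kcal/mol: on a next step of the class computed alike allow for that much. For this step the sum is 10.0 kcal/mol and the barrier at ωB97M-V/def2-TZVP 10.0 kcal/mol: 0.0 kcal/mol apart, within the allowance; with nothing added the two barriers lie 1.2 kcal/mol apart; this step is itself among the 34 steps counted.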